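`CCO[C:1](=O)[O:7]/[C:3](C)=[CH:2]\[C:8](CC)=[O:4]`

We have to make O4-C1 and break O7-C1 in `CCO[C:1](=O)[O:7]/[C:3](C)=[CH:2]\[C:8](CC)=[O:4]>>CCO[C:1](=O)[O:4]/[C:8](CC)=[CH:2]\[C:3](C)=[O:7]`. Let us read the board atom by atom. In the reactant C1, which carries the ethoxy group and its own carbonyl oxygen, is bonded to O7, and O7 is bonded to C3, the carbon with the methyl group. C3 is double-bonded to C2, and C2 is bonded to C8, which bears the ethyl group and the carbonyl oxygen O4. In the product C1 is bonded to O4. In the same step C8-C2 rises to a double bond, C3-O7 rises to a double bond, O4-C8 drops to a single bond and C2-C3 drops to a single bond. As drawn, from left to right, this step is a 1,5-shift of an acyl group between the two oxygens of an enol ester of a 1,3-dicarbonyl compound.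

We look for the saddle point that joins these two minima. We optimise it, and the minima on both sides, at B3LYP-D3(BJ)/def2-SVP, and every other level we take up is a single point on those structures. Two questions go on the board: how high does this saddle point stand, and how far does that number differ from level to level?

What follows is electronic energy at B3LYP-D3(BJ)/def2-SVP in the gas phase wherever nothing else is named, with each barrier counted from the reactant at its lowest located minimum. For this step the calculation finds a barrier in electronic energy above the reactant at its lowest located minimum at B3LYP-D3(BJ)/def2-SVP in the gas phase that comes to 18.6 kcal/mol. For the two sides of the step we write down a reaction energy of 1.0 kcal/mol in electronic energy between the separate, relaxed molecules of the two sides at B3LYP-D3(BJ)/def2-SVP in the gas phase. What does the dispersion term do to the barrier? At B3LYP-D3(BJ)/def2-SVP, in electronic energy, the D3(BJ) dispersion term moves the barrier, counted from the reactant at its lowest located minimum, by 0.3 kcal/mol, which counts as about the same.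

Take the dispersion term away and the board carries a barrier in electronic energy above the reactant at its lowest located minimum at B3LYP/def2-SVP//B3LYP-D3(BJ)/def2-SVP in the gas phase that comes to 18.9 kcal/mol. The two sides there come to a reaction energy of 1.0 kcal/mol in electronic energy between the separate, relaxed molecules of the two sides at B3LYP/def2-SVP//B3LYP-D3(BJ)/def2-SVP in the gas phase.

Now we change the basis set, and the entry is a barrier in electronic energy above the reactant at its lowest located minimum at B3LYP/6-31G(d)//B3LYP-D3(BJ)/def2-SVP in the gas phase that comes to 18.5 kcal/mol. Beside it we note a reaction energy of 0.8 kcal/mol in electronic energy between the separate, relaxed molecules of the two sides at B3LYP/6-31G(d)//B3LYP-D3(BJ)/def2-SVP in the gas phase. How does this entry stand against the level of the geometry? Set against B3LYP-D3(BJ)/def2-SVP, B3LYP/6-31G(d)//B3LYP-D3(BJ)/def2-SVP moves the barrier, counted from the reactant at its lowest located minimum, by 0.1 kcal/mol, which counts as about the same, both in electronic energy in the gas phase.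

Two levels remain. On the same geometries the calculation yields a barrier in electronic energy above the reactant at its lowest located minimum at M06-2X/6-311+G(d,p)//B3LYP-D3(BJ)/def2-SVP in the gas phase that comes to 22.3 kcal/mol. For the two sides we write a reaction energy of 0.9 kcal/mol in electronic energy between the separate, relaxed molecules of the two sides at M06-2X/6-311+G(d,p)//B3LYP-D3(BJ)/def2-SVP in the gas phase. Set against B3LYP-D3(BJ)/def2-SVP, M06-2X/6-311+G(d,p)//B3LYP-D3(BJ)/def2-SVP raises the barrier, counted from the reactant at its lowest located minimum, by 3.7 kcal/mol, both in electronic energy in the gas phase.

For the last entry on the board, again on the same geometries, we have a barrier in electronic energy above the reactant at its lowest located minimum at ωB97X-D/6-311+G(d,p)//B3LYP-D3(BJ)/def2-SVP in the gas phase that comes to 20.8 kcal/mol. Next to it goes a reaction energy of 0.8 kcal/mol in electronic energy between the separate, relaxed molecules of the two sides at ωB97X-D/6-311+G(d,p)//B3LYP-D3(BJ)/def2-SVP in the gas phase. Set against B3LYP-D3(BJ)/def2-SVP, ωB97X-D/6-311+G(d,p)//B3LYP-D3(BJ)/def2-SVP raises the barrier, counted from the reactant at its lowest located minimum, by 2.2 kcal/mol, both in electronic energy in the gas phase.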